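The isopropyl member is drawn as `CC(C)[C:7]1=[CH:5][CH2:2][N:6]=[N:8][C@@H:4]1C>>CC(C)/[C:7]([CH:5]=[CH2:2])=[CH:4]\C.[N:6]#[N:8]`, and the isobutyl member as `CC(C)C[C:7]1=[CH:5][CH2:2][N:6]=[N:8][C@H:4]1C>>CC(C)C/[C:7]([CH:5]=[CH2:2])=[CH:4]\C.[N:6]#[N:8]`. The pair shown is made of two reactions of a single class: each time, from left to right as drawn, a retro-Diels-Alder loss of dinitrogen from a 3,6-dihydropyridazine to a diene.

The one change between the two structures is the group on C7: an isopropyl group in the isopropyl member, an isobutyl group in the isobutyl member. The left-hand side of each reaction is a single molecule with a six-membered ring that holds two nitrogen atoms. The ring runs C7, C5, C2, N6, N8, C4 and back to C7. The right-hand side is two molecules: an open-chain diene and dinitrogen. C2-N6 and C4-N8 break. The right-hand side has no bond between atoms that are unbonded on the left. Its gains are in bond order: C2-C5 and C7-C4 are single on the left and double on the right, and N8-N6 is double on the left and triple on the right. C5-C7 is double on the left and single on the right. On both sides the changed group sits on C7, an atom with two bonds that change, and C7 is next to C4, which loses its bond to N8. The isopropyl group is joined to C7 through its branching carbon; the isobutyl group is joined through a methylene carbon, with its branching carbon one atom further off.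

Which member has the lower, that is the more negative, reaction energy is said only for differences above 1.0 kcal/mol; what is compared throughout is the electronic reaction energy in the gas phase; either member's reaction energy is a difference between the separate, relaxed molecules of the two sides: right-hand side less left-hand side; the four numbers rest on the structures optimised at B3LYP-D3(BJ)/def2-SVP. The isopropyl member has a reaction energy of -28.1 kcal/mol at B3LYP-D3(BJ)/def2-SVP, the isobutyl member one of -31.1 kcal/mol, so that the isobutyl member lies 3.0 kcal/mol lower. For the reaction energy at ωB97M-V/def2-TZVP the calculation returns -32.2 kcal/mol for the isopropyl member and -35.9 kcal/mol for the isobutyl member: a difference of 3.7 kcal/mol, and the isobutyl member lies lower. Subtracting the isopropyl member's reaction energy from the isobutyl member's gives the energy of a formal exchange: the isobutyl member's reaction forwards, the isopropyl member's backwards. Between B3LYP-D3(BJ)/def2-SVP and ωB97M-V/def2-TZVP the shifts in reaction energy are -4.1 kcal/mol for the isopropyl member, -4.8 kcal/mol for the isobutyl member: the difference goes from -3.0 kcal/mol to -3.7 kcal/mol, a change of 0.7 kcal/mol. For this class the count runs over 315 pairs, which draw on 253 reactions: signs aside, the median is 4.5 kcal/mol for a reaction energy's shift and 0.5 kcal/mol for a difference's change, and 1.2 kcal/mol bounds the change in eight pairs out of ten; ranking is possible at B3LYP-D3(BJ)/def2-SVP for 240 pairs: at ωB97M-V/def2-TZVP the ranking comes out the same in 201, opposite in none, too close to call in 39; this pair is one of the pairs counted for the class. In the case of one more pair from this class, take the difference at ωB97M-V/def2-TZVP to be its value at B3LYP-D3(BJ)/def2-SVP: within 1.2 kcal/mol of that value eight times out of ten; the lower member stays the lower in 201 of 240 pairs that can be ranked; for a single reaction energy the median shift is 4.5 kcal/mol: at least twice a difference's 0.5 kcal/mol; the counts compare one setting with the other and give no verdict on either level. This pair: a change of 0.7 kcal/mol in the difference, within the 1.2 kcal/mol that covers eight pairs in ten; at B3LYP-D3(BJ)/def2-SVP as at ωB97M-V/def2-TZVP, the lower reaction energy belongs to the isobutyl member.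

How often such an estimate holds was counted on some computed cases of the class; for further cases it may hold less often.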